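The diene `C/[CH:8]=[CH:1]/[CH:9]=[CH2:5]` carries a methyl group on C8 at one end and finishes in the methylene carbon C5 at the other. In the aldehyde `CCOC[CH:4]=[O:7]`, the carbonyl carbon C4 bears a methylene group, and that methylene group holds the ethoxy group. The whole reaction as drawn is `C/[CH:8]=[CH:1]/[CH:9]=[CH2:5].CCOC[CH:4]=[O:7]>>CCOC[C@@H:4]1[CH2:5][CH:9]=[CH:1][C@@H:8](C)[O:7]1`. Two bonds form, C5-C4 and C8-O7, and a six-membered ring closes through C4, C5, C9, C1, C8 and O7. C9-C1 rises to a double bond, while C5-C9, C1-C8 and C4-O7 each drop to a single bond. The other three members keep the same diene and the same reacting atoms. They change one thing, the group on the methylene carbon next to C4: isopropoxy in `CC(C)OCC=O`, fluoro in `O=CCF` and methoxycarbonyloxy in `COC(=O)OCC=O`. This group stands one carbon away from the carbonyl, outside the new ring. In three members an oxygen atom links it to that carbon. On this oxygen the ethoxy and isopropoxy members carry a plain alkyl group, and the methoxycarbonyloxy member carries a carbonyl carbon. The fluoro member has a single fluorine atom in this place.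

The forecaster reasoned that the barrier would depend mainly on how strongly this group pulls electron density out of the carbonyl. The forecaster expected that fluorine would pull hardest and give the lowest barrier. The forecaster expected that the methoxycarbonyloxy group would come next, since its ester part would draw density from the linking oxygen. The forecaster reasoned that the two alkoxy groups would be the weakest in this pull. The forecaster judged that the isopropoxy member would sit slightly below the ethoxy member because its larger alkyl group would add a small attractive contact with the diene. The ethoxy member would then have the highest barrier.

For the energies that follow, energies are given in electronic energy at ωB97M-V/def2-TZVP//B3LYP-D3(BJ)/def2-SVP in the gas phase and a barrier is counted from the separated molecules, unless something else is named. The members are compared by their exo transition states, and the endo ones are left out. The blind forecast that the barriers would rise in the order the fluoro member, the methoxycarbonyloxy member, the isopropoxy member and the ethoxy member holds as far as the calculation tells them apart: in rising order of the barrier in electronic energy above the separated molecules at ωB97M-V/def2-TZVP//B3LYP-D3(BJ)/def2-SVP in the gas phase: the fluoro member, 20.6 kcal/mol, and the isopropoxy member, 20.7 kcal/mol, and the methoxycarbonyloxy member, 20.8 kcal/mol, about the same; the ethoxy member, 22.5 kcal/mol. The spread across the series comes to a range of 1.9 kcal/mol between the lowest and the highest value of the barrier in electronic energy above the separated molecules at ωB97M-V/def2-TZVP//B3LYP-D3(BJ)/def2-SVP in the gas phase in the series.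

The reaction energy is the next quantity to ask about. The calculation gives a reaction energy of -27.3 kcal/mol in electronic energy between the separate, relaxed molecules of the two sides at ωB97M-V/def2-TZVP//B3LYP-D3(BJ)/def2-SVP in the gas phase for the ethoxy member. Next comes a reaction energy of -29.1 kcal/mol in electronic energy between the separate, relaxed molecules of the two sides at ωB97M-V/def2-TZVP//B3LYP-D3(BJ)/def2-SVP in the gas phase for the isopropoxy member. Beside these stands a reaction energy of -30.2 kcal/mol in electronic energy between the separate, relaxed molecules of the two sides at ωB97M-V/def2-TZVP//B3LYP-D3(BJ)/def2-SVP in the gas phase for the fluoro member. The last entry is a reaction energy of -29.3 kcal/mol in electronic energy between the separate, relaxed molecules of the two sides at ωB97M-V/def2-TZVP//B3LYP-D3(BJ)/def2-SVP in the gas phase for the methoxycarbonyloxy member.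

For the bonding at the saddle point, by bond order is meant the Wiberg bond order in the IAO basis, by charge the IAO charge, at B3LYP-D3(BJ)/def2-SVP. How far has each new bond come in each member? C5-C4 has covered 49% of the way to its product bond order at the transition state of the ethoxy member, while C8-O7 has covered 32% of the way to its product bond order. On that basis, the transition state of the ethoxy member is central. The same two bonds can be followed with the branched alkoxy group: C5-C4 has covered 50% of the way to its product bond order at the transition state of the isopropoxy member, while C8-O7 has covered 32% of the way to its product bond order. Here C5-C4 is further along than C8-O7 at the transition state of the isopropoxy member, and the transition state of the isopropoxy member is central. With fluorine in place, C5-C4 has covered 48% of the way to its product bond order at the transition state of the fluoro member, while C8-O7 has covered 31% of the way to its product bond order. In this case C5-C4 is further along than C8-O7 at the transition state of the fluoro member, and the transition state of the fluoro member is early. The carbonate-like group gives the remaining pair: C5-C4 has covered 49% of the way to its product bond order at the transition state of the methoxycarbonyloxy member, while C8-O7 has covered 33% of the way to its product bond order. Its place on the path is given by one further fact: the transition state of the methoxycarbonyloxy member is central.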